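`CCC[C:4]([C-:3](C(F)(F)F)[N+:1](C)=[CH2:8])=[O:7]>>CCC[C:4]1=[C:3](C(F)(F)F)[N:1](C)[CH2:8][O:7]1`

`C[N+:1](=[CH2:8])[C-:3](C(F)(F)F)[C:4](C(F)(F)F)=[O:7]>>C[N:1]1[CH2:8][O:7][C:4](C(F)(F)F)=[C:3]1C(F)(F)F`

Each of the two reactions drawn here, read from left to right, is a ring closure of an acyl azomethine ylide to a 4-oxazoline.

What stays the same in the propyl member and the trifluoromethyl member is the chain that reacts. N1 carries a methyl group and a positive charge, and it is joined by a double bond to the methylene carbon C8 and by a single bond to C3. C3 carries the negative charge and a trifluoromethyl group, and it is bonded to the carbonyl carbon C4, whose oxygen is O7. The two ends of this chain, C8 and O7, close the ring: one bond forms, C8-O7, and none breaks. Along the chain, N1-C8 drops to a single bond, C4-O7 drops to a single bond, and C3-C4 rises to a double bond. The formal charges are gone in the product. The one group that is changed sits on C4: the propyl member has a propyl group there, the trifluoromethyl member a trifluoromethyl group. C4 is no end of the new bond; it stands next to O7, which is one end, and the changed group stays on C4 in the product. Each product is a neutral five-membered ring of O7, C8, N1, C3 and C4, with C8 as a methylene between N1 and O7.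

No lower barrier is named where the two lie within 1.0 kcal/mol; the numbers compared are barriers at B3LYP-D3(BJ)/def2-SVP in the gas phase; the zero of both barriers is the reactant at its lowest located minimum; the geometries come from B3LYP-D3(BJ)/def2-SVP for both kinds of energy, the harmonic frequencies from the same level; for the free energies every molecule counts as an ideal gas at 1 atm and 298.15 K.

The propyl member comes to a barrier of 3.5 kcal/mol in electronic energy, the trifluoromethyl member to one of 5.9 kcal/mol; the propyl member's is the lower by 2.4 kcal/mol.

In free energy one finds a barrier of 3.4 kcal/mol for the propyl member and of 5.5 kcal/mol for the trifluoromethyl member; the gap is 2.1 kcal/mol, and the lower barrier is the propyl member's.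

The change from electronic energy to free energy moves the propyl member's barrier by -0.1 kcal/mol and the trifluoromethyl member's by -0.4 kcal/mol; taken as the trifluoromethyl member's barrier less the propyl member's, the gap is +2.4 kcal/mol in electronic energy and +2.1 kcal/mol in free energy, a move of 0.3 kcal/mol.

Taking the counted pairs of the class together, 30 pairs of 33 reactions, a single barrier moves by a median of 0.4 kcal/mol, the gap of a pair by a median of 0.3 kcal/mol, signs left aside; eight of ten gaps stay within 0.4 kcal/mol; of the 16 pairs with a called gap in electronic energy the order is the same in free energy for 16, the other way round for none and too close to call for none; this pair is one of those counted.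

When a further pair of the class is taken up, the gap in electronic energy carries over to free energy as it is, within 0.4 kcal/mol in eight cases of ten; against a gap's 0.3 kcal/mol, a barrier's own median move is 0.4 kcal/mol: more, but not twice as much; the 0.4 kcal/mol comes from the spread of the gaps' moves and says nothing of the error of the harmonic treatment.

For this pair the gap's move is 0.3 kcal/mol: within the 0.4 kcal/mol that covers eight cases of ten; and the order stands: the lower barrier is the propyl member's in electronic energy and in free energy.

How often such an estimate holds was counted on some computed cases of the class; for further cases it may hold less often.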